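Before any number is trusted, what do the drawn structures alone say? The reactant is `C=[c:8]1[c:6](=O)/[c:4]1=[C:1](\C)O`. Its ring has three carbon atoms: C8, C6 and C4. C8 bears a methylene group outside the ring, C6 bears the carbonyl oxygen, and C4 is joined by a double bond to C1, which lies outside the ring and carries a methyl group and a hydroxyl group. The product is `C=[C:8]1[C:1](C)(O)[C:4]1=[C:6]=O`. Here the ring of three is made of C8, C1 and C4, and C6 with its oxygen now stands outside the ring, attached to C4 alone.

Which bonds must change for that? The bond C1-C8 forms. The bond C6-C8 breaks. C4-C1 drops to a single bond, and C6-C4 rises to a double bond. The methylene group stays on C8, and the methyl and hydroxyl groups stay on C1. At the saddle point the reacting atoms C1, C4, C6 and C8 form a ring of four atoms.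

How high is the climb, and counted from where? That question has an answer only once the convention is fixed: unless something else is named, an energy here is an electronic energy at B3LYP-D3(BJ)/def2-SVP in the gas phase, and a barrier is counted from the minimum at the reactant end of the path. The saddle point and the minima on both sides were optimised at B3LYP-D3(BJ)/def2-SVP, and every other level is a single point on those geometries. For the climb the calculation gives a 42.2 kcal/mol barrier in electronic energy above the minimum at the reactant end of the path at B3LYP-D3(BJ)/def2-SVP in the gas phase. Where does the product end lie against the reactant end? The calculation gives a 0.1 kcal/mol reaction energy in electronic energy between the minima at the two ends of the path at B3LYP-D3(BJ)/def2-SVP in the gas phase.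

What does the dispersion term contribute to this number? With the term left out, the calculation gives a 43.1 kcal/mol barrier in electronic energy above the minimum at the reactant end of the path at B3LYP/def2-SVP//B3LYP-D3(BJ)/def2-SVP in the gas phase. Put as a shift, at B3LYP-D3(BJ)/def2-SVP, in electronic energy, the D3(BJ) dispersion term moves the barrier, counted from the minimum at the reactant end of the path, by 1.0 kcal/mol, which counts as about the same. For the two ends of the path it gives a 0.4 kcal/mol reaction energy in electronic energy between the minima at the two ends of the path at B3LYP/def2-SVP//B3LYP-D3(BJ)/def2-SVP in the gas phase.

What does the next level make of the same saddle point? The calculation gives a 35.3 kcal/mol barrier in electronic energy above the minimum at the reactant end of the path at M06-2X/def2-TZVP//B3LYP-D3(BJ)/def2-SVP in the gas phase. Against the geometry's own level, in electronic energy in the gas phase, the change from B3LYP-D3(BJ)/def2-SVP to M06-2X/def2-TZVP//B3LYP-D3(BJ)/def2-SVP lowers the barrier, counted from the minimum at the reactant end of the path, by 6.9 kcal/mol. Between the two ends it gives a -2.5 kcal/mol reaction energy in electronic energy between the minima at the two ends of the path at M06-2X/def2-TZVP//B3LYP-D3(BJ)/def2-SVP in the gas phase.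

One level remains to be asked. There the calculation gives a 35.7 kcal/mol barrier in electronic energy above the minimum at the reactant end of the path at ωB97M-V/def2-TZVP//B3LYP-D3(BJ)/def2-SVP in the gas phase, and between the ends a -2.0 kcal/mol reaction energy in electronic energy between the minima at the two ends of the path at ωB97M-V/def2-TZVP//B3LYP-D3(BJ)/def2-SVP in the gas phase. As for the shift, in electronic energy in the gas phase, the change from B3LYP-D3(BJ)/def2-SVP to ωB97M-V/def2-TZVP//B3LYP-D3(BJ)/def2-SVP lowers the barrier, counted from the minimum at the reactant end of the path, by 6.5 kcal/mol.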